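The structures come first: `COC(=O)[C:6]#[N+:4][N-:3]C.C[C@@H](C(F)F)[CH:9]=[O:5]>>COC(=O)[C:6]1=[N:4][N:3](C)[C@@H:9]([C@@H](C)C(F)F)[O:5]1`. Partner A is `C[N-:3][N+:4]#[C:6]C(=O)OC`, which bears N3, N4 and C6, and partner B is `C[C@H]([CH:9]=[O:5])C(F)F`, which bears O5 and C9. On partner A, C6 carries the ester group and N3 carries a methyl group, while N4 stands between C6 and N3. N4 bears the formal positive charge and N3 the formal negative charge. On partner B, C9 is the carbon of the carbonyl group and bears one hydrogen. The carbon next to C9 bears a methyl group and a difluoromethyl group.

The step drawn here, read from left to right, is a 1,3-dipolar cycloaddition of a nitrile imine to a carbonyl group.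

The drawing fixes the bookkeeping. Two bonds form, C6-O5 and N3-C9, and the product contains a five-membered ring of C6, N4, N3, C9 and O5. O5-C9 drops to a single bond, and C6-N4 is drawn triple in partner A and double in the product. What the drawing leaves open is the geometry of the saddle point. How long are the two new bonds there, and how far has each come?

The optimised transition state has C6-O5 at 2.12 Å and N3-C9 at 2.16 Å at the transition state, and it shows a single imaginary frequency of 272i cm-1. For comparison, the path ends with C6-O5 measuring 1.37 Å at the product end of the path and N3-C9 measuring 1.47 Å. In what comes next, by bond order is meant the Wiberg bond order in the IAO basis, by charge the IAO charge, at B3LYP-D3(BJ)/def2-SVP. In the calculation, C6-O5 stands at 22% of its change in bond order at the transition state, and N3-C9 stands at 29% of its change in bond order. Of the bonds already drawn in the two partners, the same structure has a bond order of 2.03 for C6-N4 and a bond order of 1.62 for O5-C9. Where does that place the saddle point between the two ends of the path? This is an early transition state, and along the path the bonds change in one stage.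

Energies enter from here on: unless something else is named, an energy here is an enthalpy at ωB97M-V/def2-TZVP on geometries from B3LYP-D3(BJ)/def2-SVP in the gas phase and a barrier is counted from the complex of the two partners. Which partner gives electrons? The gap from the HOMO of partner A to the LUMO of partner B at B3LYP-D3(BJ)/def2-SVP, 5.3 eV, is smaller than the gap from the HOMO of partner B to the LUMO of partner A at B3LYP-D3(BJ)/def2-SVP, 6.2 eV. On partner A, the charges show -0.05 e on C6 at the reactant end of the path beside 0.09 e on C6 at the transition state. On partner B, they show -0.38 e on O5 at the reactant end of the path beside -0.43 e on O5 at the transition state.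

What does it cost to bend each partner into shape? The electronic distortion energy of partner A at B3LYP-D3(BJ)/def2-SVP in the gas phase, 14.7 kcal/mol, is larger than that of partner B, 5.1 kcal/mol. Opposite these costs stands an electronic interaction energy of -18.7 kcal/mol between the two distorted partners at the transition state at B3LYP-D3(BJ)/def2-SVP in the gas phase.

How high is the climb to this saddle point? The calculation gives a barrier of 9.1 kcal/mol at ωB97M-V/def2-TZVP//B3LYP-D3(BJ)/def2-SVP in the gas phase, in enthalpy, above the complex of the two partners. And where does the step end? The path closes with a -51.8 kcal/mol reaction energy at ωB97M-V/def2-TZVP//B3LYP-D3(BJ)/def2-SVP in the gas phase, in enthalpy, between the minima at the two ends of the path.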